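We begin with what the forecaster could see, and we put it on the board: `C1N(Cc2cc(F)ccc2)CCN(C(C[N:3](CCC[CH2:5][Br:7])[C@H]2CCN(C2)S(=O)(=O)Cc2ccccc2)=O)C1>>C1[CH2:5][N+:3](CC(N2CCN(CC2)Cc2cccc(c2)F)=O)(CC1)[C@H]1CCN(S(=O)(Cc2ccccc2)=O)C1.[Br-:7]`. It had these structures, the level, the medium and the two changing bonds, with N3-C5 forming and C5-Br7 breaking. It could see no number of the calculation, neither an energy nor a length. In kind, the step is a displacement of bromide by an amine of the same chain, which closes a ring.

Let us retrace its reasoning. The forecaster reasoned that a neutral molecule would become a separated charge pair. It judged this to be the main cost of the step in the gas phase, with nothing there to support the developing ammonium centre or the departing bromide. The forecaster thought that bromide would be a good leaving group on an unhindered primary carbon. It reasoned that N3 would be a somewhat weaker nucleophile than a simple tertiary amine, since its neighbouring carbonyl-bearing methylene should draw electron density away. It expected some electrostatic help for the emerging bromide from the polar amide and sulfonyl groups. The forecaster assumed that freezing a few rotors of the chain would carry a small entropy penalty. The forecaster concluded with one figure for the free energy barrier.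

The forecaster reasoned that charge separation in the gas phase would be costly, so the transition state should lie late. It expected C5-Br7 to be clearly stretched at that point. It expected N3-C5 to be fairly short but above its final length. The forecaster argued that ring constraints and the substituted nitrogen would keep N3-C5 slightly longer than in an open methyl transfer.

Now we turn to the calculation. A neural network potential named OrbMol v2 gave energies and geometries. For the energies, the measure is gas-phase free energy (1 atm, 298 K, low modes after Grimme), from the minimum at the start of the path. The balance of the step stands at a 2.4 kcal/mol reaction energy from the first minimum to the last, where the products lie together as an ion pair. The height of the climb is our next question, and the computation gives a barrier that comes to 27.9 kcal/mol. The blind forecast of 23.0 kcal/mol for the barrier lies 4.9 kcal/mol under the calculated value. The barrier belongs to one initial conformer.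

Next we look at the geometry of the saddle point. GFN2-xTB yielded the Wiberg bond orders. The saddle point carries N3-C5 with a bond order of 0.33 in the transition state and C5-Br7 with a bond order of 0.54. We go from bond orders to distances, taking the bromine side now. The reactant shows a C5-Br7 separation of 1.95 Å in the path's first minimum, and the saddle point shows C5-Br7 measuring 2.52 Å in the transition structure. The guess of 2.50 Å for C5-Br7 is 0.02 Å shorter than the calculated value. On the nitrogen side we set an N3-C5 distance of 1.54 Å in the path's last minimum beside N3-C5 at 2.03 Å at the transition state. The guess of 2.03 Å for N3-C5 is exactly the calculated value. The potential approximates ωB97M-V/def2-TZVPD. The reaction energy is uphill only because nothing solvates the ions in the gas phase: in a polar solvent such a ring closure runs downhill, to the ammonium salt.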